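`Cl[C:5]([CH:10]=[C:7]=[O:8])=[O:4].C[Si](C)(C)[C:9]#[CH:2]>>C[Si](C)(C)[c:9]1[c:7](=[O:8])[cH:10][c:5](Cl)[o:4][cH:2]1`

`FC(F)(F)[C:5]([CH:10]=[C:7]=[O:8])=[O:4].C[Si](C)(C)[C:9]#[CH:2]>>C[Si](C)(C)[c:9]1[c:7](=[O:8])[cH:10][c:5](C(F)(F)F)[o:4][cH:2]1`

The pair shown is made of two reactions of a single class: from left to right as drawn, a [4+2] cycloaddition of an alpha-oxoketene with an alkyne to a 4H-pyran-4-one each time.

The chloro member and the trifluoromethyl member share one left-hand partner, the alkyne `C[Si](C)(C)[C:9]#[CH:2]`, with the trimethylsilyl group on C9 and a hydrogen on C2. The other left-hand molecule is in each case a ketene chain: C7 is double-bonded to O8 and to C10, and C10 is attached to the carbonyl carbon C5, which carries O4. It is `Cl[C:5]([CH:10]=[C:7]=[O:8])=[O:4]` in the chloro member and `FC(F)(F)[C:5]([CH:10]=[C:7]=[O:8])=[O:4]` in the trifluoromethyl member. The right-hand side of each member is a single molecule, `C[Si](C)(C)[c:9]1[c:7](=[O:8])[cH:10][c:5](Cl)[o:4][cH:2]1` and `C[Si](C)(C)[c:9]1[c:7](=[O:8])[cH:10][c:5](C(F)(F)F)[o:4][cH:2]1` respectively. Each of these molecules holds a six-membered ring with one oxygen atom in it. The ring runs O4, C2, C9, C7, C10, C5 and closes on O4.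

Two bonds form in both members: O4-C2 and C7-C9. No bond breaks as drawn. O4-C5 drops to a single bond, C10-C7 drops to a single bond, and C5-C10 rises to a double bond. C2-C9, drawn as a triple bond on the left-hand side, is a double bond on the right-hand side.

The one group that is changed stands on C5: a chlorine atom in the chloro member, a trifluoromethyl group in the trifluoromethyl member. On the left-hand side C5 is the carbonyl carbon; on the right-hand side it is the ring carbon between O4 and C10. On both sides the group sits on an atom whose bonds to O4 and C10 change order. That atom is next to O4, one end of the new bond O4-C2, and two bonds from C7, one end of the new bond C7-C9.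

Structures are not part of the comparison: reactants and products are the gas-phase ones in both media; the level B3LYP-D3(BJ)/def2-SVP and electronic energy are common to the four reaction energies; a reaction energy is, for both members, the difference between the separate, relaxed molecules of the two sides, left-hand side subtracted from right-hand side; which member has the lower, that is the more negative, reaction energy is said only for differences above 1.0 kcal/mol.

In the gas phase, -48.2 kcal/mol is computed as the reaction energy of the chloro member, -60.3 kcal/mol as that of the trifluoromethyl member; the trifluoromethyl member's reaction energy is the lower of the two, by 12.1 kcal/mol.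

In a conductor-like polarizable continuum model of acetonitrile the reaction energy of the chloro member is -46.3 kcal/mol and that of the trifluoromethyl member -58.0 kcal/mol; the two differ by 11.7 kcal/mol, with the trifluoromethyl member the lower.

The difference, the trifluoromethyl member's reaction energy less the chloro member's, is what a formal exchange would cost or give: the trifluoromethyl member's reaction forwards together with the chloro member's backwards.

Putting the conductor-like model of acetonitrile in place of the gas phase shifts the chloro member's reaction energy by +1.9 kcal/mol and the trifluoromethyl member's by +2.3 kcal/mol; the difference between the two changes by 0.4 kcal/mol, from -12.1 kcal/mol to -11.7 kcal/mol.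

For this class the count runs over 333 pairs, which draw on 229 reactions: a reaction energy shifts by 0.9 kcal/mol in the median, a difference by 0.4 kcal/mol (sizes only); eight in ten differences change by 1.1 kcal/mol at most; a lower member can be named in the gas phase in 217 pairs: in the conductor-like model of acetonitrile the same member is lower in 196, the other in 1, and the call is too close in 20; that count includes this pair.

Looking ahead to the next pair of this class, no correction is applied: the difference in the gas phase is taken over in the conductor-like model of acetonitrile, and eight times out of ten that misses by 1.1 kcal/mol or less; the lower member stays the lower in 196 of 217 pairs that can be ranked; one reaction energy alone shifts by 0.9 kcal/mol in the median, at least double the 0.4 kcal/mol of a difference; agreement between the two settings is counted; the accuracy of the continuum model is a separate matter.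

Held against that rule, this pair's difference changes by 0.4 kcal/mol, within the rule's 1.1 kcal/mol; and the trifluoromethyl member keeps the lower reaction energy from the gas phase to the conductor-like model of acetonitrile.

How often such an estimate holds was counted on some computed cases of the class; for further cases it may hold less often.

With the geometries unchanged, a better level, ωB97M-V/def2-TZVP, gives gas-phase reaction energies of -42.2 kcal/mol for the chloro member and -52.4 kcal/mol for the trifluoromethyl member.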